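Start with the partners as drawn. The diazo partner is `COC(=O)[C:7](C)=[N+:4]=[N-:9]`. C7 carries a methyl group and a methyl ester group, and it is doubly bonded to N4, which bears the formal plus charge. N9 stands at the end of the chain with the formal minus charge. The alkyne is `CCCC[C:3]#[CH:2]`. C3 carries the butyl chain, C2 carries only its hydrogen, and a triple bond joins the two. So each partner offers two unlike ends: C7 and N9 on one side, C3 and C2 on the other.

That gives two pairings, and they are the whole fork. Pairing one is `COC(=O)[C:7](C)=[N+:4]=[N-:9].CCCC[C:3]#[CH:2]>>CCCC[C:3]1=[CH:2][C@@:7](C)(C(=O)OC)[N:4]=[N:9]1`. Here C7-C2 forms and N9-C3 forms, and the butyl-bearing carbon ends up bonded to nitrogen: this is the substituted carbon at nitrogen path. Pairing two is `COC(=O)[C:7](C)=[N+:4]=[N-:9].CCCC[C:3]#[CH:2]>>CCCC[C:3]1=[CH:2][N:9]=[N:4][C@:7]1(C)C(=O)OC`. Here C7-C3 forms and N9-C2 forms, and the butyl-bearing carbon ends up bonded to carbon: this is the substituted carbon at carbon path. Either way two bonds form, C7-N4 drops to a single bond and C2-C3 drops to a double bond. Both products are five-membered rings holding two adjacent nitrogens and a ring carbon that keeps the methyl and ester groups.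

Which pairing should have the lower barrier, going by the structures alone? The forecaster reasoned that C7 would be the nucleophilic end of the diazo partner and that N9 would be the electrophilic end. It reasoned that the butyl chain would push electron density toward C3 and would make C3 the better site for positive character. It mistakenly concluded that matching C7 with C2 and N9 with C3 should then give the better orbital and charge pairing, though those premises would match nucleophilic C7 with C3, the site for positive character, and N9 with C2. The forecaster argued that bringing C7 toward C3 would force the ester group and the butyl chain into close contact. It expected that bringing C7 toward bare C2 would cost little and that small N9 would tolerate the butyl chain easily. The forecaster expected that the substituted carbon at nitrogen path would have the lower barrier.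

Here the level is ωB97M-V/def2-TZVP//B3LYP-D3(BJ)/def2-SVP in the gas phase, energies are told in electronic energy and a barrier is measured from the separated molecules, save where something else is named. On the two barriers, the blind forecast that the substituted carbon at nitrogen path would have the lower barrier does not hold: the barrier in electronic energy above the separated molecules at ωB97M-V/def2-TZVP//B3LYP-D3(BJ)/def2-SVP in the gas phase on the substituted carbon at nitrogen path, 17.2 kcal/mol, and that on the substituted carbon at carbon path, 17.9 kcal/mol, are about the same.

Next, the saddle points, starting with their shared shape. At both transition states the reacting atoms form a ring of five atoms, and both are s-trans: the non-reacting carbonyl group on C7 has its oxygen on the side of its bond to C7 away from the double bond C7-N4. The optimised saddle point of pairing one has lengths of 2.20 Å for C7-C2 and 2.28 Å for N9-C3 at the transition state of the substituted carbon at nitrogen path. Pairing two joins the atoms the other way round. Its saddle point has lengths of 2.30 Å for C7-C3 and 2.17 Å for N9-C2 at the transition state of the substituted carbon at carbon path.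

Now the gap between the barriers. Set side by side, the barrier in electronic energy above the separated molecules at ωB97M-V/def2-TZVP//B3LYP-D3(BJ)/def2-SVP in the gas phase of the substituted carbon at carbon path and that of the substituted carbon at nitrogen path lie 0.7 kcal/mol apart, which counts as about the same. The substituted carbon at nitrogen path and the substituted carbon at carbon path lie too close to name a winner.

Then the saddle points again, this time bond by bond. Bond orders are Wiberg bond orders in the IAO basis, at B3LYP-D3(BJ)/def2-SVP. With that settled, how far have the forming bonds come? The mean share of their change in bond order that the two forming bonds have made at the transition state of the substituted carbon at nitrogen path, 28%, and that at the transition state of the substituted carbon at carbon path, 29%, are about the same. Where on the path does that put the saddle points? The transition state is early in both paths. How evenly do the two forming bonds share the change? The synchronicity at the transition state of the substituted carbon at nitrogen path, 0.91, is smaller than that at the transition state of the substituted carbon at carbon path, 0.99. Taking the pair on pairing two, N9-C2 and C7-C3 are about equally far along at the transition state of the substituted carbon at carbon path.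

At the end of each path stand the two rings, and there the reaction energy in electronic energy between the separate, relaxed molecules of the two sides at ωB97M-V/def2-TZVP//B3LYP-D3(BJ)/def2-SVP in the gas phase on the substituted carbon at nitrogen path, -50.3 kcal/mol, and that on the substituted carbon at carbon path, -49.7 kcal/mol, are about the same. A last line for these notes on the barriers: the barrier in electronic energy above the separated molecules at B3LYP-D3(BJ)/def2-SVP in the gas phase on the substituted carbon at nitrogen path, 13.1 kcal/mol, and that on the substituted carbon at carbon path, 13.0 kcal/mol, are about the same.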